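A: The forecaster could see the two drawn structures, the bonds that change, the level and the medium. It saw no number. The reaction is `[H]/N=[C:5]1\O[C:7](C)=[CH:2]\[C:8]1=[N:6]\[H]>>[H]/N=[C:5]1\O[C:7]1(C)[CH:2]=[C:8]=[NH:6]`.

B: What can anyone read off the drawing?

A: The reactant `[H]/[N:6]=[C:8]1/[CH:2]=[C:7](C)O/[C:5]1=N\[H]` is a five-membered ring holding one oxygen. C5 and C8 are neighbours in that ring, and each carries an imino group outside it. C7 carries a methyl group. Between the two pictures C5-C7 forms and C5-C8 breaks. In the product `[H]/N=[C:5]1\O[C:7]1(C)[CH:2]=[C:8]=[NH:6]`, C5, the oxygen and C7 make a three-membered ring. The reacting atoms C5, C7, C2 and C8 form a ring of four atoms at the transition state.

B: And the double bonds?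

A: C7-C2 drops to a single bond, and C8-C2 rises to a double bond. C8 then has a double bond on either side.

B: How did the forecaster get from there to a barrier?

A: The forecaster reasoned that a relaxed conjugated ring is given up for a small ring and a cumulated chain. It expected the product to lie high in energy. The forecaster concluded that the transition state should therefore look like the product. It expected the new bond to be well made there and the old one well stretched. The forecaster thought that the methyl group would help a little at C7. It reasoned that N6 could take up negative character as the old bond lengthens. The forecaster still judged that a thermal shift with an awkward geometry would be slow.

B: Then the geometry. What does the saddle point look like?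

A: The calculation gives lengths of 1.78 Å for C5-C7 and 2.10 Å for C5-C8 at the transition state.

B: And in bond orders?

A: A word on the definition: the bond orders are of Wiberg's kind, in the IAO basis and the charges are IAO charges, at B3LYP-D3(BJ)/def2-SVP on the data set's geometries. On how far each has come: C5-C7 has made 55% of its change in bond order at the transition state, and C5-C8 has made 68% of its change in bond order. The calculation also gives a bond order of 1.45 for C8-C2 and a bond order of 1.28 for C7-C2.

B: Now the energies. Under which convention?

A: For the energies, what follows is electronic energy at B3LYP-D3/TZVP in the gas phase wherever nothing else is named, with each barrier counted from the reactant as the data set optimised it on its own. The energies are the RGD1 data set's own, at B3LYP-D3/TZVP; the set assigned the saddle point to this reaction with a trained classifier and reports no path followed from it at a DFT level; bond orders and charges are ours, at B3LYP-D3(BJ)/def2-SVP on the data set's geometries.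

B: How high is the climb?

A: The calculation gives a barrier of 89.5 kcal/mol in electronic energy at B3LYP-D3/TZVP in the gas phase (above the reactant as the data set optimised it on its own).

B: And the two sides against each other?

A: The calculation gives a reaction energy of 40.7 kcal/mol in electronic energy at B3LYP-D3/TZVP in the gas phase (between the molecules of the two sides, each as the data set optimised it on its own). For the way back it gives a 48.8 kcal/mol reverse barrier in electronic energy at B3LYP-D3/TZVP in the gas phase (above the product as the data set optimised it on its own).

B: Take the guesses one by one. The barrier?

A: On the barrier, the blind forecast of 49.0 kcal/mol for the barrier in electronic energy at B3LYP-D3/TZVP in the gas phase (above the reactant as the data set optimised it on its own) came out 40.5 kcal/mol too low.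

B: The forming bond?

A: On that length, the blind forecast of 1.95 Å for C5-C7 at the transition state came out 0.17 Å too long.

B: The breaking bond?

A: There, the forecast of 2.15 Å for C5-C8 came out 0.05 Å too long, which counts as a hit.

B: And the position of the transition state?

A: On that point, the blind forecast that the transition state would be late holds: this is a late transition state.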